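A: Across this step every bond stays in place, and the start and the end are drawn alike. Here is the pair: `c1(-c2nc3c(nc([n:7][c:3]3[NH:9][C:5](=[O:2])[c:1]3[cH:6]cc[o:4]3)-c3ccccc3)s2)ccccc1`, molecule A, and `OC(=O)CCC[O:14]c1cccc[c:10]1[NH:11][C:12](/C=C(/c1cc2c(cc1)n(cc2)C)C)=[O:13]`, molecule B.

B: What do they share at the moving part?

A: Each shows a rotation around the bond from carbon to nitrogen of an N-aryl amide. In both drawings a carbonyl carbon holds an oxygen and a nitrogen, and that nitrogen holds a hydrogen and a ring carbon.

B: And what differs at that spot?

A: Molecule A has a furan ring on C5, with the ring oxygen O4 bonded to C1, and C3 belongs to a pyrimidine ring fused to a thiazole ring. Molecule B has an alkene carbon on C12, and C10 belongs to a benzene ring whose neighbouring carbon carries O14, an ether oxygen leading into a chain that ends in a carboxylic acid. Each drawing thereby places an oxygen, O4 or O14, as a neighbour for the hydrogen on the nitrogen. Further out, molecule A carries phenyl rings on its fused rings, and molecule B carries a methyl group and a methylated indole on the far alkene carbon.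

B: The source of the structures and energies is a neural network potential, OrbMol v2. Take molecule A first: how does it go round?

A: Before the turn C3 of molecule A stands on the side of O2, and after the turn H9 does. At the saddle point the dihedral angle O2-C5-N9-H9 of molecule A comes to 114°; it is about 180° before the turn and about 15° after the turn, and at the saddle point the torsion O2-C5-N9-C3 of molecule A comes to -99°; it is about 0° before the turn and about -145° after the turn. At the transition state both groups on N9 of molecule A lean away from O2, one on each face of the carbonyl plane.

B: What happens along the axis?

A: At the saddle point C5-N9 of molecule A comes to 1.44 Å; it is 1.39 Å before the turn and 1.40 Å after the turn. C5-O2 of molecule A is 1.21 Å before the turn, 1.20 Å at the transition state and 1.21 Å after the turn. The angle sum at N9 of molecule A moves from 360° through about 350° in the transition structure to 357°.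

B: And the hydrogen beside the furan oxygen?

A: H9···O4 of molecule A is 2.2 Å before the turn, 2.8 Å in the transition structure and 3.8 Å after the turn.

B: How do the attached rings sit?

A: The departure from flat about C5-C1 of molecule A reads about 0° at the saddle point, against about 0° before the turn and about 30° after the turn, and the tilt about N9-C3, counted from flat, of molecule A goes from about 5° before the turn to about 15° at the saddle point and to about 0° after the turn.

B: Now the second drawing.

A: Before the turn C10 of molecule B stands on the side of O13, and after the turn H11 does. C12-N11 of molecule B is 1.37 Å before the turn, 1.46 Å at the saddle and 1.38 Å after the turn. A turn about N11-C10 of molecule B comes with the motion. H11···O14 of molecule B reads 2.2 Å in the transition state, against 3.4 Å before the turn and 2.4 Å after the turn.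

B: How tall are the barriers?

A: Barriers start from the starting minimum, in gas-phase electronic energy. The computation yields a barrier of 9.0 kcal/mol for molecule A and a 14.4 kcal/mol barrier for molecule B. Each barrier comes from one starting conformer only.

B: Where do the turns end?

A: The end of molecule A lies at 0.9 kcal/mol against the start, which counts as level, and the second minimum of molecule B sits 1.2 kcal/mol above the first.

B: What stands behind these energies?

A: OrbMol v2 was built to copy ωB97M-V/def2-TZVPD.

B: Which molecule crosses at the cheaper price?

A: Molecule A passes over a barrier 5.4 kcal/mol lower than that of molecule B.

B: Does that gap belong to the axis alone?

A: These molecules differ in more than the groups beside the axis.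

B: Is that every route over the top?

A: One saddle point was located in each molecule, and others may exist.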